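Student: What happens, bond by bond, when this four-membered ring comes apart?

Tutor: Let us begin at the reactant end of the path, where the ring is still whole: `CC(=O)[C@:9]1(C)[CH2:6][C:4](=O)[N:8]1C`. Read the labels round the ring and you meet four atoms in turn: C9, C6, C4 and N8. C9 carries a methyl group and an acetyl group besides its two ring bonds. C6 is a plain methylene. C4 is the ring's carbonyl carbon, and N8 carries a methyl group, so the ring holds an amide linkage between C4 and N8.

Now write the whole change as drawn: `CC(=O)[C@:9]1(C)[CH2:6][C:4](=O)[N:8]1C>>CC(=O)[C:9](C)=[CH2:6].C[N:8]=[C:4]=O`. As drawn, from left to right, this step is a [2+2] cycloreversion of a beta-lactam to an alkene and an isocyanate.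

Compare the two sides and count. Two bonds break, C6-C4 and C9-N8, and these two share no atom: they are opposite edges of the ring. The other two edges stay in place. C6-C9 rises to a double bond in one product, with the acetyl and methyl groups still on C9. N8-C4 rises to a double bond in the other, with the carbonyl oxygen still on C4.

To follow the two breaking bonds we need two conventions. What follows is electronic energy at B3LYP-D3(BJ)/def2-SVP in the gas phase, with each barrier counted from the minimum at the reactant end of the path, wherever nothing else is named. By bond order is meant the Wiberg bond order in the IAO basis, by charge the IAO charge.

Keep your eye on C9-N8 and C6-C4 as we go up the climb. At 25% of the stretch of the path in which the bonds change, the electronic energy at B3LYP-D3(BJ)/def2-SVP in the gas phase is 39.7 kcal/mol above the minimum at the reactant end of the path, with C6-C4 at 1.54 Å (bond order 0.89), C9-N8 at 1.99 Å (0.59).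

Do the two bonds change together or one after the other? Along the path C9-N8 changes before C6-C4. C9-N8 has made half of its change by 36% of the stretch of the path in which the bonds change, and C6-C4 has made half of its change by 74% of that stretch. The path runs in one stage.

Where does the transition state lie? The transition state is reached at 68% of the stretch of the path in which the bonds change. Its height is a 49.5 kcal/mol barrier at B3LYP-D3(BJ)/def2-SVP in the gas phase, in electronic energy, above the minimum at the reactant end of the path, and beside it stands a 54.0 kcal/mol barrier at ωB97M-V/def2-TZVP//B3LYP-D3(BJ)/def2-SVP in the gas phase, in electronic energy, above the minimum at the reactant end of the path.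

Which of the two breaking bonds has come further at that point? At the transition state, C9-N8 is further along than C6-C4. And how far have they come by bond order? The two breaking bonds have made 58% of their change in bond order at the transition state, on average: by that measure (under 40% early, over 60% late) it is central; where it lies on the way, in per cent of the stretch, is another measure.

The shape of this transition state is s-trans: the carbonyl group on C9 has its oxygen on the side of its bond to C9 away from the forming double bond C6-C9.

Now return to C6-C4 and C9-N8 once more. At 98% of the stretch of the path in which the bonds change, the electronic energy at B3LYP-D3(BJ)/def2-SVP in the gas phase is 34.9 kcal/mol above the minimum at the reactant end of the path, with C6-C4 at 2.32 Å (bond order 0.10), C9-N8 at 2.70 Å (0.01). From the point at 98% of that stretch the energy has 25.2 kcal/mol yet to fall to the minimum at the product end of the path. The calculation gives a 9.7 kcal/mol reaction energy at B3LYP-D3(BJ)/def2-SVP in the gas phase, in electronic energy, between the minima at the two ends of the path.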